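Notes on this step, for later use. The forecaster saw only the structures, the bonds that change, the level and the medium, and it saw no computed number. The drawn reaction is this: `Cl[C:1]1=[CH:2][CH:6]=[CH:7]CC1.CC(=O)[C:3]#[CH:8]>>CC(=O)[C:3]1=[CH:8][C@@H:7]2CC[C@@:1]1(Cl)[CH:2]=[CH:6]2`. As drawn, from left to right, this step is a Diels-Alder reaction with an alkyne as the dienophile. Turning an acyl group about its bond to the alkyne carbon can give more than one saddle point, and only one of them is given here, so its barrier is not shown to be the lowest; in a check of twelve reactions of ester and ketone alkynes (b3lyp-d3bj with def2-svp, three starts each, one group turned) two or three were found, the next about as high as the lowest on ten. Now the players: partner A is `Cl[C:1]1=[CH:2][CH:6]=[CH:7]CC1`, which bears C1, C2, C6 and C7, and partner B is `[CH:8]#[C:3]C(C)=O`, which bears C3 and C8.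

Reading the drawing first. Partner A is a ring of six carbons as drawn, with chlorine on C1 and the diene running through C1, C2, C6 and C7. Partner B carries an acetyl group on C3, and C8 is the alkyne end that bears hydrogen. C1-C3 and C7-C8 are the two bonds that form. C2-C6 rises to a double bond, C1-C2 and C6-C7 drop to single bonds, and C3-C8 goes from triple to double.

The forecaster reasoned that the ring would lock the diene in its reactive shape. It thought the ketone would lower the acceptor orbital of partner B. It also expected a cost from bending the two linear alkyne carbons. The forecaster inferred a single figure for the barrier from this balance.

For the lengths, the forecaster reasoned that the ketone would polarize the triple bond and make C8 the more electrophilic end. It thought the chlorine on C1 would push the nucleophilic character of the diene out to C7. The forecaster concluded that C7-C8 should be the shorter contact at the transition state, and it guessed a length for each of the two contacts. The forecaster reasoned that a strongly exothermic step should have a transition state close to the separated molecules. It concluded that the saddle point would be early.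

Now the optimised structures, one new bond at a time. For the contact at C8, the path ends with C7-C8 at 1.51 Å at the product end of the path, and the saddle point has C7-C8 at 1.96 Å at the transition state. The forecast of 2.15 Å for C7-C8 turned out 0.19 Å too long. On the C1 side, the path's two values are C1-C3 at 1.53 Å at the product end of the path and C1-C3 at 2.94 Å at the transition state. The forecast of 2.35 Å for C1-C3 turned out 0.59 Å too short.

How far have the two new bonds come? The bond orders are of Wiberg's kind, in the IAO basis and the charges are IAO charges, at B3LYP-D3(BJ)/def2-SVP. The saddle point carries a bond order of 0.46 for C7-C8 at the transition state and a bond order of 0.11 for C1-C3. C7-C8 has covered 46% of the way to its product bond order, and C1-C3 has covered 11% of the way to its product bond order. On average the two forming bonds stand at 29% of their change in bond order. Alongside these stands a synchronicity of 0.39 at the transition state. The blind forecast that the transition state would be early holds: the saddle point is early. The path runs in two stages through a single transition state, with no minimum between them, and along the path C7-C8 changes before C1-C3.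

Inside the diene, the saddle point has a bond order of 1.58 for C1-C2 at the transition state, a bond order of 1.29 for C2-C6 and a bond order of 1.40 for C6-C7. Partner B shows a bond order of 2.36 for C3-C8. Charge moves as well: partner A has given up 0.20 e of charge at the transition state, and partner B has taken up 0.20 e of charge at the transition state. For the frontier orbitals, the gap from the HOMO of partner B to the LUMO of partner A at B3LYP-D3(BJ)/def2-SVP, 6.4 eV, is larger than the gap from the HOMO of partner A to the LUMO of partner B at B3LYP-D3(BJ)/def2-SVP, 4.1 eV.

Now the energies. Here the level is ωB97M-V/def2-TZVP//B3LYP-D3(BJ)/def2-SVP in the gas phase, energies are told in electronic energy and a barrier is measured from the separated molecules, save where something else is named. For the step as a whole, the calculation has a -50.2 kcal/mol reaction energy between the separate, relaxed molecules of the two sides, in electronic energy at ωB97M-V/def2-TZVP//B3LYP-D3(BJ)/def2-SVP in the gas phase. Splitting the climb into distortion and interaction: the 13.0 kcal/mol of electronic energy to distort partner A, the 12.1 kcal/mol of electronic energy to distort partner B and the electronic interaction energy of -17.2 kcal/mol between them add up to the barrier of 7.9 kcal/mol in electronic energy above the separated molecules at B3LYP-D3(BJ)/def2-SVP in the gas phase. The electronic distortion energy of partner A at B3LYP-D3(BJ)/def2-SVP in the gas phase, 13.0 kcal/mol, and that of partner B, 12.1 kcal/mol, are about the same. A continuum medium comes next: the barrier, counted from the separated molecules, moves by 0.5 kcal/mol on the way from the gas phase into the SMD (solvation model based on density) continuum model of acetonitrile, at B3LYP-D3(BJ)/def2-SVP, in electronic energy: the two values count as about the same. Last, the height itself: on the geometries optimised at B3LYP-D3(BJ)/def2-SVP, the saddle point's and those of the minima on both sides, the barrier in electronic energy above the separated molecules in the gas phase comes to 7.9 kcal/mol at B3LYP-D3(BJ)/def2-SVP, 7.8 kcal/mol at B3LYP-D3(BJ)/6-31G(d), 15.3 kcal/mol at M06-2X/6-311+G(d,p), 6.5 kcal/mol at PBE0-D3(BJ)/def2-SVP and 18.1 kcal/mol at ωB97M-V/def2-TZVP. The blind forecast of 21.0 kcal/mol for the barrier in electronic energy above the separated molecules at ωB97M-V/def2-TZVP//B3LYP-D3(BJ)/def2-SVP in the gas phase turned out 2.9 kcal/mol too high.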